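Two molecules, and two ways for them to meet. The diene is `F/[CH:7]=[CH:8]/[CH:5]=[CH2:9]` and the dienophile is `O=C1NC(=O)[CH:1]=[CH:3]1`. The diene has a chain of four carbons, with a fluorine on C7 at one terminus, while C9 at the other terminus carries only hydrogens. C1 and C3 are the two carbons of the dienophile's double bond, held in a five-membered ring with two carbonyl groups and a nitrogen.

Written as one reaction, the pair gives `F/[CH:7]=[CH:8]/[CH:5]=[CH2:9].O=C1NC(=O)[CH:1]=[CH:3]1>>O=C1NC(=O)[C@@H:1]2[C@H:7](F)[CH:8]=[CH:5][CH2:9][C@H:3]12`. Two bonds form, C9-C3 and C7-C1. They close a ring of six atoms: C1, C7, C8, C5, C9 and C3. In the drawn product C5-C8 rises to a double bond. C9-C5 drops to a single bond, C8-C7 drops to a single bond and C3-C1 drops to a single bond.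

All of this is common to both paths: the same two bonds form at the same atoms. What differs is the name of the path. On the endo path the rest of the dienophile's ring, the ring that holds C3 and C1, points towards the diene's two inner carbons, C5 and C8. On the exo path it points away from them. The endo path ends in `O=C1NC(=O)[C@H:3]2[CH2:9][CH:5]=[CH:8][C@@H:7](F)[C@@H:1]12` and the exo path in `O=C1NC(=O)[C@H:3]2[CH2:9][CH:5]=[CH:8][C@H:7](F)[C@@H:1]12`. These two drawings differ at one stereocentre, C7, the carbon that bears the fluorine.

Three questions stay open. How far apart are the reacting atoms at each transition state? How high is each barrier, counted from the same separated molecules? And what, in the structures themselves, sets the two paths apart?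

Take the endo path first and measure the two forming bonds in the optimised structure: C7-C1 at the endo transition state, 2.32 Å, is longer than C9-C3, 2.22 Å. Turning to the exo path, C9-C3 at the exo transition state, 2.23 Å, is shorter than C7-C1, 2.33 Å.

Where on each path do these two structures stand? Here and below, by bond order is meant the Wiberg bond order in the IAO basis, by charge the IAO charge, at B3LYP-D3(BJ)/def2-SVP. In the calculation, the transition state is early in both paths.

With both saddle points in hand, the heights come next. Both paths start from the same two molecules, and their barriers share that zero. For all the energies here, the level is ωB97M-V/def2-TZVP//B3LYP-D3(BJ)/def2-SVP in the gas phase, the energies are given in electronic energy and a barrier is counted from the separated molecules, unless something else is named. Going from the exo path to the endo path lowers the barrier in electronic energy above the separated molecules at ωB97M-V/def2-TZVP//B3LYP-D3(BJ)/def2-SVP in the gas phase by 2.5 kcal/mol, from 15.9 kcal/mol to 13.4 kcal/mol. On these barriers, the endo path is favoured over the exo path, of the paths computed.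

What, then, distinguishes the two saddle points? The reacting atoms offer the place to look: C9 and C7 on the diene, C3 and C1 on the dienophile. Their distances and their charges can be set side by side. The two paths are about the same in the C9-C3 distance, the C7-C1 distance, the charge on C9, the charge on C7, the charge on C3 and the charge on C1, all at the transition state. The name of the path remains the difference between the two structures.

The products come next. They carry the same bonds and differ at C7 alone. How do their energies compare? The reaction energy in electronic energy between the separate, relaxed molecules of the two sides at ωB97M-V/def2-TZVP//B3LYP-D3(BJ)/def2-SVP in the gas phase on the exo path, -48.5 kcal/mol, and that on the endo path, -48.4 kcal/mol, are about the same.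

One question is left: what do the two saddle points give with the method that optimised them? The barrier in electronic energy above the separated molecules at B3LYP-D3(BJ)/def2-SVP in the gas phase on the exo path, 9.2 kcal/mol, is higher than that on the endo path, 6.7 kcal/mol.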